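What the forecaster could see was the pair of drawn structures, the list of bonds that change, and the level and medium of the calculation; what it could not see was any energy, length or bond order. The structures are quickly described: partner A is `[BH3-:7][NH3+:9]`, which bears H7, H9, B7 and N9, and partner B is `[O:1]=[CH:3]C1CC1`, which bears O1 and C3. Partner A carries a formal negative charge on B7 and a formal positive charge on N9. Partner B has a three-membered carbon ring attached to its aldehyde carbon. In the step, H7-C3 forms and B7-H7 breaks, while H9-O1 forms and H9-N9 breaks. The whole change reads `[BH3-:7][NH3+:9].C1CC1[CH:3]=[O:1]>>[BH2:7][NH2:9].C1CC1[CH2:3][OH:1]`.

The forecaster reasoned that the two partners are polarised in complementary ways, and it reasoned that a cyclic arrangement would cancel the separation of charge. It expected the climb from the complex to be within reach of mild heating. The forecaster thought that the small ring would act as a weak donor toward the aldehyde carbon, and it thought that this should push the barrier up slightly. The forecaster judged the transfer of H7 to be the harder event, and it expected that motion to be the more advanced one. The proton was expected to move only as the oxygen became basic with the arrival of H7. The forecaster inferred that H9-N9 would be stretched only somewhat past its normal length and that H9-O1 would still be long. The forecaster concluded that one advanced transfer and one that had just started should place the saddle point midway.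

The geometry comes first. On the nitrogen side, the optimised path starts from an H9-N9 distance of 1.04 Å at the reactant end of the path and reaches an H9-N9 distance of 1.17 Å at the transition state. For this bond, the forecast of 1.12 Å for H9-N9 is 0.05 Å shorter than the calculated value and counts as a hit. The contact of the same hydrogen with oxygen appears in the saddle-point structure as an H9-O1 distance of 1.32 Å, against an H9-O1 distance of 0.97 Å at the product end of the path. The blind forecast of 1.45 Å for H9-O1 at the transition state is 0.13 Å longer than the calculated value and counts as a hit. The other hydrogen is found with a B7-H7 distance of 1.36 Å and an H7-C3 distance of 1.41 Å.

Lengths alone do not tell how much bonding has been exchanged, and for that a convention is needed: by bond order is meant the Wiberg bond order in the IAO basis, by charge the IAO charge, at B3LYP-D3(BJ)/def2-SVP. For the proton, at the transition state, H9-O1 and H9-N9 are about equally far along. For the hydrogen that leaves boron, B7-H7 and H7-C3 are about equally far along at the transition state. Over the whole set, the four forming and breaking bonds have made 38% of their change in bond order on average at the transition state, and the calculation assigns a synchronicity of 0.88 at the transition state. As for the course of the path, along the path the bonds change in one stage. On the place of the saddle point along that path, the blind forecast that the transition state would be central does not hold: the saddle point is early.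

The flow of charge between the molecules can be stated as well: partner A has given up 0.23 e of charge at the transition state.

There remains the height of the climb. The convention is this: energies are given in enthalpy at ωB97M-V/def2-TZVP//B3LYP-D3(BJ)/def2-SVP in the gas phase, unless something else is named, and a barrier is counted from the complex of the two partners. The two ends of the path are separated by a reaction energy of -13.7 kcal/mol in enthalpy between the minima at the two ends of the path at ωB97M-V/def2-TZVP//B3LYP-D3(BJ)/def2-SVP in the gas phase. The choice of functional matters for the climb, as one of the other levels yields a barrier of 9.6 kcal/mol in enthalpy above the complex of the two partners at PBE0-D3(BJ)/def2-TZVP//B3LYP-D3(BJ)/def2-SVP in the gas phase. The reference treatment arrives at a barrier of 14.7 kcal/mol in enthalpy above the complex of the two partners at ωB97M-V/def2-TZVP//B3LYP-D3(BJ)/def2-SVP in the gas phase. Against this number, the blind forecast of 24.0 kcal/mol for the barrier in enthalpy above the complex of the two partners at ωB97M-V/def2-TZVP//B3LYP-D3(BJ)/def2-SVP in the gas phase lies 9.3 kcal/mol over the calculated value.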